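How does the barrier of one ring-forming step respond when we change nothing but the aryl group on an aldehyde carbon?

Let us put the step on the board, beginning with the 2-chlorophenyl member: `Cl[c:5]1o[cH:9][cH:3][cH:6]1.Clc1ccccc1[CH:8]=[O:2]>>Clc1ccccc1[C@H:8]1[C@H:9]2O[C@:5](Cl)([CH:6]=[CH:3]2)[O:2]1`. The chlorofuran is `Cl[c:5]1o[cH:9][cH:3][cH:6]1` and the aldehyde is `Clc1ccccc1[CH:8]=[O:2]`. Reading the labels, C9, the ring carbon that carries hydrogen next to the furan oxygen, bonds to the aldehyde carbon C8. C5, the ring carbon that carries chlorine, bonds to the aldehyde oxygen O2. Two bonds form, C9-C8 and C5-O2. The furan ring gives way to a bridged skeleton: C3-C6 gains double-bond character, C9-C3 and C6-C5 drop to single bonds, and C8-O2 drops to a single bond. The reacting atoms form a ring of six atoms, and the shape is exo.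

Now the change. The 3-fluorophenyl member takes the aldehyde `Fc1cccc([CH:8]=[O:2])c1` and keeps the chlorofuran. In the 2-chlorophenyl group the halogen stands ortho to the ring carbon attached to C8, and in the 3-fluorophenyl group it stands meta. The varied group therefore sits directly on an atom that gains a bond.

That leaves us three open questions. Does the barrier move, and which way? Does the change reach the new bonds at the transition state, or does it stay at C8? Where does each member end?

For the energies, here the level is ωB97M-V/def2-TZVP//B3LYP-D3(BJ)/def2-SVP in the gas phase, energies are told in electronic energy and a barrier is measured from the separated molecules, save where something else is named. Taking the pair in the order drawn, going from the 2-chlorophenyl member to the 3-fluorophenyl member raises the barrier in electronic energy above the separated molecules at ωB97M-V/def2-TZVP//B3LYP-D3(BJ)/def2-SVP in the gas phase by 2.6 kcal/mol, from 21.5 kcal/mol to 24.1 kcal/mol.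

Next we look at the saddle points. The bond to ask about is C9-C8, the one on the changed carbon, and then C5-O2, across the ring. By bond order is meant the Wiberg bond order in the IAO basis, at B3LYP-D3(BJ)/def2-SVP. How far has each bond come in each member, and how evenly do the two move? The two members are about the same in the mean share of their change in bond order that the two forming bonds have made, the share of its change in bond order that C9-C8 has made, the share of its change in bond order that C5-O2 has made and the synchronicity, all at the transition state. Placing each saddle point along the path, the transition state is central in both members.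

Now the far side of the step. The 2-chlorophenyl member ends at `Clc1ccccc1[C@@H]1O[C@@]2(Cl)C=C[C@@H]1O2`, the 3-fluorophenyl member at `Fc1cccc([C@H]2O[C@]3(Cl)C=C[C@H]2O3)c1`. The reaction energy in electronic energy between the separate, relaxed molecules of the two sides at ωB97M-V/def2-TZVP//B3LYP-D3(BJ)/def2-SVP in the gas phase for the 2-chlorophenyl member, -1.5 kcal/mol, is lower than that for the 3-fluorophenyl member, 1.2 kcal/mol.

We take one last look at the pair. The barrier in electronic energy above the separated molecules at B3LYP-D3(BJ)/def2-SVP in the gas phase for the 3-fluorophenyl member, 23.6 kcal/mol, is higher than that for the 2-chlorophenyl member, 20.9 kcal/mol.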